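`[Cl:7][C:3][Cl:2].CC[C:9]#[CH:4]>>CC[C:9]1=[CH:4][C:3]1([Cl:7])[Cl:2]`

`[Cl:7][C:3][Cl:2].[CH:4]#[CH:9]>>[Cl:7][C:3]1([Cl:2])[CH:4]=[CH:9]1`

One class holds both reactions shown: taken from left to right as drawn, either one is an addition of a singlet carbene to an alkyne (a cyclopropene forms).

One swap separates the two: the ethyl member has an ethyl group on C9, and the hydrogen member has a hydrogen atom there. Left-hand side of each reaction: two separate molecules, the carbene, whose C3 bears two chlorine atoms, and the alkyne, with its triple bond between C4 and C9. Right-hand side of each: one molecule, a three-membered ring of C3, C4 and C9. Two bonds are new in both members, C3-C4 and C3-C9. No bond is gone as drawn; C4-C9, triple on the left-hand side, is double on the right-hand side. The changed group stands directly on C9, one of the atoms whose bonds change: on an alkyne carbon on the left-hand side, on a ring carbon of the double bond on the right-hand side.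

The structures of reactants and products were optimised once, in the gas phase, and both media use them; a reaction energy is, for both members, the difference between the separate, relaxed molecules of the two sides, left-hand side subtracted from right-hand side; the level B3LYP-D3(BJ)/def2-SVP and electronic energy are common to the four reaction energies; lower means more negative or less positive, and a lower member is named only where the two differ by more than 1.0 kcal/mol.

The ethyl member has a reaction energy of -72.4 kcal/mol in the gas phase, the hydrogen member one of -69.8 kcal/mol; the difference comes to 2.6 kcal/mol, and the lower value belongs to the ethyl member.

For the reaction energy in a conductor-like polarizable continuum model of toluene the calculation returns -72.0 kcal/mol for the ethyl member and -69.3 kcal/mol for the hydrogen member; the two differ by 2.7 kcal/mol, with the ethyl member the lower.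

Subtracting the ethyl member's reaction energy from the hydrogen member's gives the energy of a formal exchange: the hydrogen member's reaction forwards, the ethyl member's backwards.

On going from the gas phase to the conductor-like model of toluene the reaction energy of the ethyl member shifts by +0.4 kcal/mol, the one of the hydrogen member by +0.5 kcal/mol; the difference between the two changes by 0.1 kcal/mol, from +2.6 kcal/mol to +2.7 kcal/mol.

The count for this class covers 177 pairs built from 135 reactions: a pair's difference changes by a median of 0.2 kcal/mol, against 0.3 kcal/mol for a reaction energy alone, both as sizes; in eight pairs out of ten the change is 0.4 kcal/mol or less; a lower member is named in the gas phase in 79 pairs; in the conductor-like model of toluene that member stays lower in 72, gives way in none, and the call is too close in 7; this pair is part of that count.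

Looking ahead to the next pair of this class, take the difference in the conductor-like model of toluene to be its value in the gas phase: within 0.4 kcal/mol of that value eight times out of ten; in 72 of the 79 ranked pairs the lower member stays the same; single reaction energies are shifted more, but less than twice as much: 0.3 kcal/mol against 0.2 kcal/mol in the median; what is measured is the change of medium, not the error of the continuum model.

In this pair the difference changes by 0.1 kcal/mol, within the rule's 0.4 kcal/mol; in the gas phase as in the conductor-like model of toluene, the lower reaction energy belongs to the ethyl member.

How often such an estimate holds was counted on some computed cases of the class; for further cases it may hold less often.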